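`C[Si](C)(C)[N:2]=[N+:1]=[N-:7].CNC(=O)[CH:3]=[CH2:5]`

Five atoms make up the ring in which the bonds change: N2, N1 and N7 from `C[Si](C)(C)[N:2]=[N+:1]=[N-:7]`, C3 and C5 from `CNC(=O)[CH:3]=[CH2:5]`. Drawn in full, the step is `C[Si](C)(C)[N:2]=[N+:1]=[N-:7].CNC(=O)[CH:3]=[CH2:5]>>CNC(=O)[C@@H:3]1[N:7]=[N:1][N:2]([Si](C)(C)C)[CH2:5]1`. The step drawn here, read from left to right, is a 1,3-dipolar cycloaddition of an azide to an alkene.

Let us walk round the atoms. N2 is the azide nitrogen that carries the trimethylsilyl group, N1 is the middle nitrogen with the formal positive charge, and N7 is the terminal nitrogen with the formal negative charge. C3 carries the carbonyl group of the methylamide, and C5 is the methylene end of the alkene. Two new bonds form, N2-C5 and N7-C3. C5-C3 drops to a single bond, and N2-N1 drops to a single bond too. Around the drawn ring, N2 is bonded to N1, N1 to N7, N7 to C3, C3 to C5 and C5 to N2, and the trimethylsilyl group stays on N2. The formal charges of the azide are gone from the drawn ring, and C3 is now a stereocentre.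

That is all the drawing tells us, so we turn to the calculation and settle our conventions. The level is B3LYP-D3(BJ)/def2-SVP in the gas phase, the energies are given in electronic energy and a barrier is counted from the complex of the two partners, unless something else is named. By bond order is meant the Wiberg bond order in the IAO basis, by charge the IAO charge.

Our eyes go to the atom pairs of the two new bonds, N2 with C5 and N7 with C3. 1% of the way along the stretch of the path in which the bonds change, the electronic energy at B3LYP-D3(BJ)/def2-SVP in the gas phase lies 9.2 kcal/mol above the complex of the two partners; N2-C5 measures 2.51 Å (bond order 0.07), N7-C3 measures 2.66 Å (0.04).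

Where does the transition state lie? The transition state comes at 47% of the stretch of the path in which the bonds change. What do N2-C5 and N7-C3 measure at that transition state? 47% of the way along the stretch of the path in which the bonds change, the electronic energy at B3LYP-D3(BJ)/def2-SVP in the gas phase lies 22.7 kcal/mol above the complex of the two partners; N2-C5 measures 2.01 Å (bond order 0.44), N7-C3 measures 2.18 Å (0.35).

How high does it stand? The calculation has a barrier of 22.7 kcal/mol in electronic energy above the complex of the two partners at B3LYP-D3(BJ)/def2-SVP in the gas phase. Next to it comes a barrier of 25.2 kcal/mol in electronic energy above the complex of the two partners at ωB97M-V/def2-TZVP//B3LYP-D3(BJ)/def2-SVP in the gas phase.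

Is this transition state early, central or late? Early or late is judged here by the bond orders: on average the two forming bonds have come 41% of their way at the transition state (early under 40%, late over 60%), which makes it central; the place on the way, in per cent of the stretch, is a second measure. In the optimised structure the carbonyl group on C3 is s-cis, with its oxygen on the same side of its bond to C3 as the double bond C5-C3. The path runs in one stage.

Now we turn to N2-C5 and N7-C3 once more. 99% of the way along the stretch of the path in which the bonds change, the electronic energy at B3LYP-D3(BJ)/def2-SVP in the gas phase lies 5.7 kcal/mol below the complex of the two partners; N2-C5 measures 1.51 Å (bond order 0.95), N7-C3 measures 1.61 Å (0.90). The path goes on beyond the point at 99% of that stretch: the energy there is still 7.1 kcal/mol above the minimum at the product end of the path. The step has a reaction energy that comes to -12.8 kcal/mol in electronic energy between the minima at the two ends of the path at B3LYP-D3(BJ)/def2-SVP in the gas phase.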